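Which bonds have to be made and which broken in `C=C[C:5]#[N+:7][O-:1].C/[CH:2]=[N:9]/c1ccccc1>>C=C[C:5]1=[N:7][O:1][C@@H:2](C)[N:9]1c1ccccc1`?

As drawn, from left to right, this step is a 1,3-dipolar cycloaddition of a nitrile oxide to an imine.

Two new bonds have to be made: C5-N9 and O1-C2. Each of them joins an atom of one molecule to an atom of the other. No bond is cut outright. Two multiple bonds change their order instead: the triple bond C5-N7 becomes a double bond, and the double bond N9-C2 drops to a single bond.

Now take the two molecules in turn and see what sits at these atoms. In the nitrile oxide, a vinyl group stands on C5, and C5 bears no hydrogen. C5 is triply bonded to N7, and N7 is singly bonded to O1. N7 carries a formal positive charge and O1 a formal negative charge, and the molecule as a whole is neutral.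

The imine has its double bond between C2 and N9. C2 carries a methyl group and one hydrogen. N9 carries a phenyl ring and no hydrogen. The vinyl group, the methyl group and the phenyl ring stand on the list of changes nowhere, and all three appear unchanged in the drawn product.

The nitrile oxide gives three atoms of the new ring, C5, N7 and O1, and the imine gives two, C2 and N9. In the product these atoms form one ring of five members, and the formal charges on N7 and O1 are gone. C2 is now a stereocentre, drawn in one configuration, and bears its hydrogen, its methyl group, O1 and N9.

B3LYP-D3(BJ)/def2-SVP for energies, geometries and harmonic frequencies alike, ideal gases at 298.15 K and 1 atm each; in this class two molecules meet at the saddle point, and barriers count from the separated molecules. From electronic to Gibbs free energy a barrier adds three changes: zero-point energy, thermal enthalpy, and entropy times minus the temperature. This reaction's barrier: 3.9 kcal/mol in electronic energy, 18.0 kcal/mol in free energy; the correction is +14.1 kcal/mol. The entropy term alone comes to +13.7 kcal/mol: at the saddle point two molecules move as one unit, and free motion has turned into vibration. Four in five of 57 counted reactions of the class show a correction from +11.7 kcal/mol to +14.5 kcal/mol, median +13.4 kcal/mol; here it lies inside that range. For a further reaction of the class: its electronic barrier plus 13.4 kcal/mol, margin 1.7 kcal/mol: enough in at least four of five counted reactions. Here: 17.3 kcal/mol by the sum, 18.0 kcal/mol by the calculation: 0.7 kcal/mol apart, inside the margin.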